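`[H]/N=[CH:9]\[C:4](=C)[C:2](=O)[NH:7]N`

Two bonds have to break here, C4-C9 and N7-C2, and one new bond, N7-C9, forms. The starting material is `[H]/N=C\C(=C)C(=O)NN`. With its reacting atoms marked it is written `[H]/N=[CH:9]\[C:4](=C)[C:2](=O)[NH:7]N`. C4 carries three things: a terminal methylene group, the imine carbon C9, and the carbonyl carbon C2. C2 in turn holds the hydrazide nitrogen N7. So C9 and N7 hang on neighbouring carbons, and the step hands C9 over from carbon to nitrogen. What leaves is `C=[C:4]=[C:2]=O`, a chain of three carbons and an oxygen drawn with double bonds throughout, and `[H]/N=[CH:9]\[NH:7]N`, in which C9 is now attached to N7. In the drawing, C2-C4 rises to a double bond. At the saddle point the four reacting atoms C2, C4, C9 and N7 form a ring of four.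

The saddle point and the minima on both sides of it were optimised at B3LYP-D3(BJ)/def2-SVP, and every other level is a single point on those structures. How high is the climb from the starting material? And how much does that number move when the level is changed while the structures stay put?

A word on conventions comes before any energy: unless something else is named, an energy here is an electronic energy at B3LYP-D3(BJ)/def2-SVP in the gas phase, and a barrier is counted from the minimum at the reactant end of the path.

The shifts come ahead of the barriers, starting with the level closest in name to the geometry's own. By the calculation, set against B3LYP-D3(BJ)/def2-SVP, B3LYP/def2-SVP//B3LYP-D3(BJ)/def2-SVP moves the barrier, counted from the minimum at the reactant end of the path, by 0.6 kcal/mol, which counts as about the same, both in electronic energy in the gas phase. Next in line is a different level with a different basis set, and here the calculation finds that set against B3LYP-D3(BJ)/def2-SVP, M06-2X/def2-TZVP//B3LYP-D3(BJ)/def2-SVP raises the barrier, counted from the minimum at the reactant end of the path, by 2.2 kcal/mol, both in electronic energy in the gas phase. For the last level the result is that set against B3LYP-D3(BJ)/def2-SVP, ωB97M-V/def2-TZVP//B3LYP-D3(BJ)/def2-SVP raises the barrier, counted from the minimum at the reactant end of the path, by 2.7 kcal/mol, both in electronic energy in the gas phase.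

Now the barriers themselves, in the same order of levels. The calculation gives a 79.6 kcal/mol barrier in electronic energy above the minimum at the reactant end of the path at B3LYP-D3(BJ)/def2-SVP in the gas phase. Then it gives an 80.3 kcal/mol barrier in electronic energy above the minimum at the reactant end of the path at B3LYP/def2-SVP//B3LYP-D3(BJ)/def2-SVP in the gas phase. After that comes an 81.8 kcal/mol barrier in electronic energy above the minimum at the reactant end of the path at M06-2X/def2-TZVP//B3LYP-D3(BJ)/def2-SVP in the gas phase. The final entry from the calculation is an 82.4 kcal/mol barrier in electronic energy above the minimum at the reactant end of the path at ωB97M-V/def2-TZVP//B3LYP-D3(BJ)/def2-SVP in the gas phase.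

What does the fragmentation cost from one end of the path to the other? The calculation gives a 45.3 kcal/mol reaction energy in electronic energy between the minima at the two ends of the path at B3LYP-D3(BJ)/def2-SVP in the gas phase. It then gives a 44.0 kcal/mol reaction energy in electronic energy between the minima at the two ends of the path at B3LYP/def2-SVP//B3LYP-D3(BJ)/def2-SVP in the gas phase. The next value from the calculation is a 48.4 kcal/mol reaction energy in electronic energy between the minima at the two ends of the path at M06-2X/def2-TZVP//B3LYP-D3(BJ)/def2-SVP in the gas phase. The calculation closes the series with a 49.4 kcal/mol reaction energy in electronic energy between the minima at the two ends of the path at ωB97M-V/def2-TZVP//B3LYP-D3(BJ)/def2-SVP in the gas phase.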